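Which bonds change in the step `[CH2:8]=[N+:7]=[N-:1].CC(C)/[CH:2]=[CH:4]/[N+](=O)[O-]>>CC(C)[C@@H:2]1[N:1]=[N:7][CH2:8][C@H:4]1[N+](=O)[O-]`, and how high is its barrier?

Two bonds have to be made, C8-C4 and N1-C2, and none has to break outright. C8-N7 drops to a single bond, and C4-C2 drops to a single bond.

The partners show where these changes fall. The first partner, `[CH2:8]=[N+:7]=[N-:1]`, is diazomethane, a chain of three atoms with a formal plus on the central N7 and a formal minus on the terminal N1. The second, `CC(C)/[CH:2]=[CH:4]/[N+](=O)[O-]`, is a nitroalkene: its double bond joins C2, which carries the isopropyl group, to C4, which carries the nitro group, and the two groups stand trans across that bond.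

The two ends of the chain are the atoms that take new partners: the methylene end C8 bonds to C4, and the terminal nitrogen N1 bonds to C2. The central N7 takes no new partner and keeps C8 and N1 as its neighbours. The nitro group stays on C4, the isopropyl group stays on C2, and no hydrogen moves. C8 carries its two hydrogens throughout. C2 and C4 each start with one hydrogen and a double bond to each other, and each ends as a ring carbon with four single bonds.

All of this happens in one step, across one saddle point, where the reacting atoms form a ring of five atoms.

The product, `CC(C)[C@@H:2]1[N:1]=[N:7][CH2:8][C@H:4]1[N+](=O)[O-]`, is a pyrazoline with a five-membered ring of C2, N1, N7, C8 and C4. N1 and N7 are joined by a double bond, C8 is a methylene group between N7 and C4, and the formal charges on N7 and N1 are gone. C2 and C4 are stereocentres in it.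

No structure was relaxed in a solvent: each number there rests on single points at the gas-phase geometries and is set against the gas phase; energies are electronic, at B3LYP-D3(BJ)/def2-SVP, the barrier counted from the complex of the two partners; 0.5 kcal/mol or less counts as about the same. The calculation gives this step a barrier of 16.4 kcal/mol in the gas phase. In acetonitrile the conductor-like model lowers the barrier by 1.6 kcal/mol and SMD lowers it by 1.5 kcal/mol. In toluene the conductor-like model lowers the barrier by 0.8 kcal/mol and SMD lowers it by 0.6 kcal/mol. In the conductor-like model the barrier comes out 0.8 kcal/mol lower in acetonitrile than in toluene. By charge is meant the IAO charge. The labelled atoms are C8, N7 and N1 of the diazo chain and C2 and C4 of the alkene: at them C8-C4 and N1-C2 form, C8-N7 and C4-C2 each drop to a single bond, and N7-N1 is drawn as a double bond on both sides. Signs aside, the labelled atoms bear 0.25 e less charge at the transition state than at the reactant end of the path. In every 100 steps computed alike whose labelled atoms bear over 0.10 e less charge, signs aside, at the transition state, acetonitrile in the conductor-like model lowers the barrier in 31, raises it in 34 and leaves it about the same in 35: this step belongs to the 31 with the lower barrier; in SMD acetonitrile lowers this step's barrier.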